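Faced with `C1C(NC(c2c(c3cccc(C)c3[n:6]c2)O)=O)CCCC1.c1cc(ccc1[CH2:7][Br:4])F>>c1ccc2c(O)c(C(=O)NC3CCCCC3)c[n+:6](c2c1C)[CH2:7]c1ccc(F)cc1.[Br-:4]`, the forecaster pictured the lone pair of N6 attacking C7 from the back and expelling bromide. In kind, the step is a displacement of halide from an alkyl halide by a pyridine-type nitrogen. On the left stand two neutral molecules; on the right stand a cation and a bromide anion. N6-C7 forms and C7-Br4 breaks. In the cation N6 carries the formal positive charge and the fluorobenzyl group.

The forecaster reasoned that the separation of charge would call for a late transition state. It expected C7-Br4 to be strongly stretched there and N6-C7 to be fairly advanced. It also thought that the benzylic ring would stabilise C7 and favour a somewhat loose geometry. The forecaster judged N6 to be a moderately good nucleophile. It reasoned that the amide group on the meta ring carbon would lower the donor ability of N6 slightly, and it thought that the hydroxyl group would give some density back. The main penalty should come from the fused ring and from the methyl group beside it. The forecaster reasoned that this methyl group would stand close to N6 and press against the incoming benzyl group. It expected a barrier raised above that of an open pyridine-type nitrogen, and it expected a slightly longer N6-C7 distance for the same reason. It thought that attraction between the two aromatic partners would offset part of that cost. The forecaster judged the barrier as that penalty added to the value expected for the open nitrogen.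

OrbMol v2 (a neural network potential) supplied both geometries and energies. Barriers count from the isolated molecules, in gas-phase electronic energy, if nothing else is said. For this step the computation yields a barrier that comes to 24.4 kcal/mol. The blind forecast of 19.0 kcal/mol for the barrier lies 5.4 kcal/mol under the calculated value. The path was traced from a single initial conformer.

GFN2-xTB supplied both the charges and the Wiberg bond orders. In the fluorobenzyl bromide the computed structure has a C7-Br4 length of 1.96 Å at the path's start. The cation, on the product side, has N6-C7 measuring 1.49 Å at the product end. The saddle point carries a bond order of 0.42 for N6-C7 in the transition structure beside a bond order of 0.38 for C7-Br4. Its geometry has a C7-Br4 separation of 2.65 Å at the transition state. The guess of 2.55 Å for C7-Br4 is 0.10 Å shorter than the calculated value. The same structure has N6-C7 at 1.93 Å in the transition structure. The forecast of 2.05 Å for N6-C7 is 0.12 Å longer than the calculated value. The potential imitates ωB97M-V/def2-TZVPD.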